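`CC[C:2]#[N+:8][CH2-:6].COC[C:5]#[N:1]>>CC[C:2]1=[N:8][CH2:6][N:1]=[C:5]1COC`

`CC[C:2]#[N+:8][CH2-:6].C1COC([C:5]#[N:1])O1>>CC[C:2]1=[N:8][CH2:6][N:1]=[C:5]1C1OCCO1`

The two reactions shown share their class: either one, taken from left to right as drawn, is a 1,3-dipolar cycloaddition of a nitrile ylide to a cyano group.

The methoxymethyl member and the 1,3-dioxolan-2-yl member share one left-hand molecule, the nitrile ylide. Its reacting chain runs from C2, which carries an ethyl group and a triple bond, through N8, with a formal positive charge, to the methylene carbon C6, with a formal negative charge. The second left-hand molecule of each member is a nitrile, whose cyano group consists of C5 and N1. The right-hand side of each reaction is one uncharged molecule built on a five-membered ring of three carbons and two nitrogens. Around that ring the atoms run C2, N8, C6, N1, C5. Two new bonds form, C2-C5 and C6-N1, and no bond is lost outright. C5-N1 is a double bond on the right-hand side, where the left-hand side has a triple bond. The triple bond of the ylide likewise stands as a double bond in the ring, and the formal charges are gone. The one group changed is the substituent on C5. In the methoxymethyl member it is joined through its methylene carbon. In the 1,3-dioxolan-2-yl member it is a five-membered ring with two oxygens, joined through the carbon between them. On the left-hand side the group stands on C5 of the cyano group, on the right-hand side on C5 of the new ring, an atom whose bonds change.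

The structures of reactants and products were optimised once, in the gas phase, and both media use them; which member has the lower, that is the more negative, reaction energy is said only for differences above 1.0 kcal/mol; only the medium changes; the reaction energies stay electronic and at B3LYP-D3(BJ)/def2-SVP; one definition serves both members: right-hand side less left-hand side, taken between the separate, relaxed molecules of the two sides.

The methoxymethyl member has a reaction energy of -64.5 kcal/mol in the gas phase, the 1,3-dioxolan-2-yl member one of -68.2 kcal/mol, so that the 1,3-dioxolan-2-yl member lies 3.7 kcal/mol lower.

The methoxymethyl member's reaction energy in a conductor-like polarizable continuum model of acetonitrile amounts to -61.9 kcal/mol, the 1,3-dioxolan-2-yl member's to -66.1 kcal/mol; the two differ by 4.2 kcal/mol, with the 1,3-dioxolan-2-yl member the lower.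

Run the 1,3-dioxolan-2-yl member's reaction forwards and the methoxymethyl member's backwards, on paper: the energy of that exchange is the 1,3-dioxolan-2-yl member's reaction energy less the methoxymethyl member's.

Putting the conductor-like model of acetonitrile in place of the gas phase shifts the methoxymethyl member's reaction energy by +2.6 kcal/mol and the 1,3-dioxolan-2-yl member's by +2.1 kcal/mol; the difference reads -3.7 kcal/mol in the gas phase and -4.2 kcal/mol in the conductor-like model of acetonitrile and so changes by 0.5 kcal/mol.

From 30 reactions of this class 38 pairs were formed and counted: a pair's difference changes by a median of 0.4 kcal/mol, against 2.3 kcal/mol for a reaction energy alone, both as sizes; in eight pairs out of ten the change is 1.4 kcal/mol or less; for the 27 pairs that can be ranked in the gas phase, the ranking in the conductor-like model of acetonitrile is the same in 23, reversed in none and too close to call in 4; this pair is part of that count.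

On a further pair from this class, the difference in the gas phase serves as the estimate in the conductor-like model of acetonitrile, to within 1.4 kcal/mol eight times out of ten; in 23 of the 27 ranked pairs the lower member stays the same; for a single reaction energy the median shift is 2.3 kcal/mol, two times the difference's 0.4 kcal/mol or more; the 1.4 kcal/mol reflects how the differences scatter, not how accurate the continuum model is.

The rule, applied to this pair, misses by 0.5 kcal/mol, within the 1.4 kcal/mol allowed; and the 1,3-dioxolan-2-yl member keeps the lower reaction energy from the gas phase to the conductor-like model of acetonitrile.

How often such an estimate holds was counted on some computed cases of the class; for further cases it may hold less often.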